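`[CH2:8]=[N+:3]=[N-:1].C[C:9](C=O)=[CH2:5]`

Start with the bonds. Two new bonds are needed: C8-C5 forms, and N1-C9 forms. Nothing on the list breaks outright. As drawn, C8-N3 drops to a single bond, and C5-C9 drops to a single bond as well.

Who brings which atoms? The first molecule, `[CH2:8]=[N+:3]=[N-:1]`, carries C8, N3 and N1 in a row. The second, `C[C:9](C=O)=[CH2:5]`, carries C5, a methylene end, and C9, which bears a methyl group and an aldehyde group. Join the ends of the one to the ends of the other and you get `C[C@@:9]1(C=O)[N:1]=[N:3][CH2:8][CH2:5]1`, a ring of five atoms as drawn. At the saddle point the reacting atoms C8, N3, N1, C9 and C5 likewise form a ring of five atoms, and the aldehyde carbonyl group lies s-cis to the reacting C5-C9 double bond.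

Where do the geometries come from? The saddle point and the minima on both sides were optimised at B3LYP-D3(BJ)/def2-SVP in the gas phase. Every other level you will hear about is a single point on those structures. Before any energy, fix the convention: what follows is electronic energy at B3LYP-D3(BJ)/def2-SVP in the gas phase wherever nothing else is named, with each barrier counted from the separated molecules.

Now ask yourself three things. How high is the climb from the two separate molecules? What does the number do when the level is changed? And what part does the dispersion term play?

Take the dispersion term as the opening item, while the basis set stays put. In the calculation, at B3LYP-D3(BJ)/def2-SVP, in electronic energy, the D3(BJ) dispersion term lowers the barrier, counted from the separated molecules, by 6.1 kcal/mol.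

Next, keep the dispersion term and exchange the basis set. What happens with the other small one? Here going from B3LYP-D3(BJ)/def2-SVP to B3LYP-D3(BJ)/6-31G(d)//B3LYP-D3(BJ)/def2-SVP, in electronic energy in the gas phase, lowers the barrier, counted from the separated molecules, by 1.5 kcal/mol. And with the triple-zeta one? For this saddle point, going from B3LYP-D3(BJ)/def2-SVP to B3LYP-D3(BJ)/def2-TZVP//B3LYP-D3(BJ)/def2-SVP, in electronic energy in the gas phase, raises the barrier, counted from the separated molecules, by 2.3 kcal/mol. Finally exchange the functional too: going from B3LYP-D3(BJ)/def2-SVP to PBE0-D3(BJ)/def2-TZVP//B3LYP-D3(BJ)/def2-SVP, in electronic energy in the gas phase, moves the barrier, counted from the separated molecules, by 0.8 kcal/mol, which counts as about the same.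

You now have the shifts, so you are ready for the barriers themselves. How much energy does the ring closure give back, though? At the geometry's own level the computed answer is a reaction energy in electronic energy between the separate, relaxed molecules of the two sides at B3LYP-D3(BJ)/def2-SVP in the gas phase that comes to -29.5 kcal/mol. The level with the dispersion term left out yields a reaction energy in electronic energy between the separate, relaxed molecules of the two sides at B3LYP/def2-SVP//B3LYP-D3(BJ)/def2-SVP in the gas phase that comes to -23.9 kcal/mol.

That leaves the heights, level by level, for you to write down side by side: keeping the structures of the saddle point and of the minima on both sides as B3LYP-D3(BJ)/def2-SVP gave them, the barrier in electronic energy above the separated molecules in the gas phase is 8.1 kcal/mol at B3LYP-D3(BJ)/def2-SVP, 14.2 kcal/mol at B3LYP/def2-SVP, 6.6 kcal/mol at B3LYP-D3(BJ)/6-31G(d), 10.4 kcal/mol at B3LYP-D3(BJ)/def2-TZVP and 8.9 kcal/mol at PBE0-D3(BJ)/def2-TZVP.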